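`[CH:6]#[N+:3][NH-:8].C[C:5]#[C:4]c1ccc(Cl)cc1`

Five atoms make up the ring in which the bonds change: C6, N3, N8, C4 and C5. Take nothing on trust; begin with what is drawn. The reaction as drawn runs `[CH:6]#[N+:3][NH-:8].C[C:5]#[C:4]c1ccc(Cl)cc1>>C[c:5]1[cH:6][n:3][nH:8][c:4]1-c1ccc(Cl)cc1`. In `[CH:6]#[N+:3][NH-:8]`, C6 carries a hydrogen and a triple bond to N3; N3 bears a formal positive charge and is bonded to N8, which carries a hydrogen and a formal negative charge. In `C[C:5]#[C:4]c1ccc(Cl)cc1`, C5 holds the methyl group, C4 holds the chlorophenyl ring, and a triple bond joins the two. As drawn, from left to right, this step is a 1,3-dipolar cycloaddition of a nitrile imine to an alkyne. Two bonds form, C6-C5 and N8-C4. In `C[c:5]1[cH:6][n:3][nH:8][c:4]1-c1ccc(Cl)cc1` these close a ring in which C5 keeps its methyl group, C4 keeps its chlorophenyl ring, C6 and N8 each keep their hydrogen, and N3 has none. C6-N3, N3-N8 and C5-C4 are present on both sides of the arrow, each as a ring bond in the product.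

The drawing leaves the energies open, and the terms need fixing before any number is believed. Unless something else is named, an energy here is an electronic energy at B3LYP-D3(BJ)/def2-SVP in the gas phase and a barrier is counted from the complex of the two partners. By bond order is meant the Wiberg bond order in the IAO basis. The path runs in one stage. Where along that path does the transition state stand? The transition state lies at 19% of the stretch of the path in which the bonds change. How high does it stand? The calculation finds a 14.3 kcal/mol barrier at B3LYP-D3(BJ)/def2-SVP in the gas phase, in electronic energy, above the complex of the two partners, and beside it a 15.2 kcal/mol barrier at ωB97M-V/def2-TZVP//B3LYP-D3(BJ)/def2-SVP in the gas phase, in electronic energy, above the complex of the two partners. And how far have the bond changes come at that saddle point? Judged by how far the bond changes have come at the transition state, 16% on average (under 40% early, over 60% late), the transition state is early; the per cent of the stretch says where it lies on the way, which is another measure.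

Look next at the atoms themselves, C6 and C5, then N8 and C4. What separates each pair, and what bond order lies between them, at the next point worth checking? At 25% of the stretch of the path in which the bonds change, the electronic energy at B3LYP-D3(BJ)/def2-SVP in the gas phase is 13.7 kcal/mol above the complex of the two partners, with C6-C5 at 2.22 Å (bond order 0.32), N8-C4 at 2.42 Å (0.23). C5 is the carbon with the methyl group, C4 the carbon with the chlorophenyl ring, and N8 the nitrogen with the hydrogen. Are C6-C5 and N8-C4 real bonds near the close of the stretch, or are they still mere contacts? At 97% of that stretch the energy is -80.8 kcal/mol, with C6-C5 at 1.44 Å (bond order 1.25), N8-C4 at 1.48 Å (1.13). Yet the point at 97% of that stretch is not the path's end: its energy stands 18.9 kcal/mol above the minimum at the product end of the path. For the step as a whole the calculation has a reaction energy of -99.7 kcal/mol at B3LYP-D3(BJ)/def2-SVP in the gas phase, in electronic energy, between the minima at the two ends of the path.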